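What can the drawing settle before any number comes in? In `C[C:7](=[CH2:5])[O:9][CH2:1]/[CH:2]=[CH:6]/c1ccoc1` C7 carries a methyl group and is double-bonded to the methylene end C5. O9 joins C7 to the methylene carbon C1. C1 is bonded to C2, C2 is double-bonded to C6, and C6 carries a furan ring. The methyl group thus stands on one reacting atom and the furan ring on another.

What has to happen to reach `[CH2:1]=[CH:2][C@H:6]([CH2:5][C:7](C)=[O:9])c1ccoc1`? C5-C6 forms and O9-C1 breaks. C7-O9 rises to a double bond, C5-C7 drops to a single bond, C1-C2 rises to a double bond, and C2-C6 drops to a single bond. The ketone of the product sits at C7. One bond forms, one breaks, and four change their order, all of it written out in `C[C:7](=[CH2:5])[O:9][CH2:1]/[CH:2]=[CH:6]/c1ccoc1>>C[C:7]([CH2:5][C@H:6](c1ccoc1)[CH:2]=[CH2:1])=[O:9]`.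

Is there a fork at all, when the bonds are the same on every route? There is one, in the shape of the ring. At the transition state the reacting atoms form a ring of six atoms, and that ring can be a chair or a boat. The two paths go by these names, and both lead from the same reactant to the same product. Nothing in the drawing gives a barrier for either of them.

Which shape should come with the lower barrier? The forecaster reasoned that the chair would keep the two ends of the array staggered. It mistakenly thought that a boat would eclipse the breaking carbon-oxygen bond with the forming carbon-carbon bond; the two lie on opposite sides of the ring, and a boat instead eclipses the groups along each of them. It expected the furan ring in the boat to be pushed toward the methyl group on C7. The forecaster expected that the chair would have the lower barrier. The forecaster judged that the methyl group on C7 and the furan ring on C6 would widen the gap. It guessed a definite size for that gap.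

The level is ωB97M-V/def2-TZVP//B3LYP-D3(BJ)/def2-SVP in the gas phase and the energies are given in electronic energy, unless something else is named; a barrier is counted from the reactant at its lowest located minimum. The blind forecast that the chair path would have the lower barrier holds: the barrier in electronic energy above the reactant at its lowest located minimum at ωB97M-V/def2-TZVP//B3LYP-D3(BJ)/def2-SVP in the gas phase on the chair path, 33.7 kcal/mol, is lower than that on the boat path, 36.4 kcal/mol. As to the size of the gap, the blind forecast of 5.0 kcal/mol for the gap by which the chair path would lie below the other, both barriers taken in electronic energy above the reactant at its lowest located minimum at ωB97M-V/def2-TZVP//B3LYP-D3(BJ)/def2-SVP in the gas phase, came out 2.3 kcal/mol too large. What does the calculation give for the gap itself? The barrier in electronic energy above the reactant at its lowest located minimum at ωB97M-V/def2-TZVP//B3LYP-D3(BJ)/def2-SVP in the gas phase of the chair path lies 2.7 kcal/mol below that of the boat path, and the chair path is favoured over the boat path, of the paths computed.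

A gap alone names no cause. The next thing to inspect is the geometry of the two saddle points. How far has each path come there? Bond orders are Wiberg bond orders in the IAO basis and charges are IAO charges, at B3LYP-D3(BJ)/def2-SVP. The transition state is central in both paths.

The two bonds to measure are C5-C6, which forms, and O9-C1, which breaks. The chair saddle point shows lengths of 2.38 Å for C5-C6 and 1.97 Å for O9-C1 at the chair transition state. The optimised boat structure has lengths of 2.46 Å for C5-C6 and 2.02 Å for O9-C1 at the boat transition state. Which of the two bonds has gone further on each path? At the chair transition state, C5-C6 is less advanced than O9-C1, and O9-C1 is further along than C5-C6 at the boat transition state.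

Each of those statements concerns one path alone. What appears when the same bond is compared across the two saddle points? For the bond that forms, C5-C6 at the chair transition state, 2.38 Å, is shorter than that bond at the boat transition state, 2.46 Å. For the bond that breaks, O9-C1 at the chair transition state, 1.97 Å, is shorter than that bond at the boat transition state, 2.02 Å.

Is a difference in charge hiding behind the geometry? The atoms to compare are C5, O9, C1 and C6. The two paths are about the same in the charge on C5, the charge on O9, the charge on C1 and the charge on C6, all at the transition state.

Do the two paths end at different energies? The reaction energy in electronic energy between the separate, relaxed molecules of the two sides at ωB97M-V/def2-TZVP//B3LYP-D3(BJ)/def2-SVP in the gas phase on the boat path, -16.4 kcal/mol, and that on the chair path, -16.4 kcal/mol, are about the same.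

One question remains about the method behind the barriers: what do they come to at the level of the geometries? The barrier in electronic energy above the reactant at its lowest located minimum at B3LYP-D3(BJ)/def2-SVP in the gas phase on the chair path, 27.7 kcal/mol, is lower than that on the boat path, 29.5 kcal/mol.

Does the C5-C6 distance at the transition state go along with the barrier here?

In this pair the lower barrier in electronic energy above the reactant at its lowest located minimum at ωB97M-V/def2-TZVP//B3LYP-D3(BJ)/def2-SVP in the gas phase goes with the shorter C5-C6 distance at the transition state.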